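I write the step down and read it: `NC(=O)[c:9]1nc[cH:8][n:1][n:6]1.Fc1cccc(C[C:2]#[CH:3])c1>>NC(=O)[c:9]1nc[cH:8][c:2](Cc2cccc(F)c2)[cH:3]1.[N:1]#[N:6]`. Two bonds have to form and two have to break. C9-C3 forms. C8-C2 forms. C9-N6 breaks. N1-C8 breaks. Now I check what this means for each partner. The ring of `NC(=O)[c:9]1nc[cH:8][n:1][n:6]1` has six atoms, three of them nitrogen, and it carries the carboxamide group. C9 bears that group. C8 bears a hydrogen. C9 and C8 stand opposite each other in the ring, and N1 and N6 are the adjacent pair linking them along one edge. The other partner is `[CH:3]#[C:2]Cc1cccc(F)c1`. C3 is its terminal carbon, with a hydrogen on it. C2 carries the methylene link to the fluorophenyl ring. So C3 goes to C9, and C2 goes to C8. With C9-N6 and N1-C8 broken, N1 and N6 are bonded only to each other. They leave as `N#N`. What stays is `NC(=O)[c:9]1[cH:3][c:2](Cc2cccc(F)c2)[cH:8]cn1`. C9 keeps the carboxamide group, one ring nitrogen stays in place, and C3 and C2 now stand in the ring between C9 and C8.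

I have four things to settle. What kind of step is this? Does anything stop on the way down? How high is the saddle point? How does that number move with the level?

The step drawn here, read from left to right, is a Diels-Alder reaction of a triazine or pyridazine with an alkyne in which dinitrogen leaves in the same kinetic step.

From the saddle point the path followed at this level leads down to the aromatic ring and dinitrogen and passes the bicyclic adduct's geometry without stopping at a minimum.

Now I need an energy. My convention: unless the sentence names something else, read every energy as electronic energy at ωB97M-V/def2-TZVP on geometries from B3LYP-D3(BJ)/def2-SVP in the gas phase and every barrier as measured from the complex of the two partners. For this saddle point I write down a barrier of 27.0 kcal/mol at ωB97M-V/def2-TZVP//B3LYP-D3(BJ)/def2-SVP in the gas phase, in electronic energy, above the complex of the two partners.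

Next I keep the structures and change the level: with the saddle point and the minima on both sides kept as optimised at B3LYP-D3(BJ)/def2-SVP, the barrier in electronic energy above the complex of the two partners in the gas phase comes to 27.2 kcal/mol at B3LYP-D3(BJ)/def2-SVP, 26.0 kcal/mol at B3LYP-D3(BJ)/6-31G(d), 27.0 kcal/mol at M06-2X/def2-TZVP, 29.0 kcal/mol at ωB97X-D/6-311+G(d,p) and 27.0 kcal/mol at ωB97M-V/def2-TZVP. I go through the shifts one at a time. I start with the small Pople basis: set against B3LYP-D3(BJ)/def2-SVP, B3LYP-D3(BJ)/6-31G(d)//B3LYP-D3(BJ)/def2-SVP lowers the barrier, counted from the complex of the two partners, by 1.2 kcal/mol; both barriers are in electronic energy in the gas phase. I move on to the next functional: set against B3LYP-D3(BJ)/def2-SVP, M06-2X/def2-TZVP//B3LYP-D3(BJ)/def2-SVP moves the barrier, counted from the complex of the two partners, by 0.2 kcal/mol: the two values count as about the same; both barriers are in electronic energy in the gas phase. I take the range-separated one with dispersion as my third: set against B3LYP-D3(BJ)/def2-SVP, ωB97X-D/6-311+G(d,p)//B3LYP-D3(BJ)/def2-SVP raises the barrier, counted from the complex of the two partners, by 1.8 kcal/mol; both barriers are in electronic energy in the gas phase.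

One question remains: where does the step lead?

The step has a reaction energy of -101.9 kcal/mol at ωB97M-V/def2-TZVP//B3LYP-D3(BJ)/def2-SVP in the gas phase, in electronic energy, between the minima at the two ends of the path.

It shows a reaction energy of -97.4 kcal/mol at B3LYP-D3(BJ)/def2-SVP in the gas phase, in electronic energy, between the minima at the two ends of the path.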